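Question: for the ring-forming addition of `[CH:2]#[C:3]OCC` to `[CH2-:7]/[N+:1](C)=[CH:4]/C#N`, how far does the computed barrier differ from one level of theory to another when the geometries are kept?

Answer. The bonds come before any energy. C4-C3 forms and C7-C2 forms; these are the two new bonds of the step. No bond breaks. In the labelled reaction, `C/[N+:1]([CH2-:7])=[CH:4]\C#N.CCO[C:3]#[CH:2]>>CCO[C:3]1=[CH:2][CH2:7][N:1](C)[C@H:4]1C#N`, C4 is the carbon that carries the cyano group and C7 is the methylene end with the formal negative charge; both are attached to N1, which bears the formal positive charge and a methyl group. In the alkyne, C3 carries the ethoxy group and C2 carries a hydrogen. The bond C3-C2, drawn triple in the alkyne, is drawn double in the product, and the bond N1-C4 goes from double to single. The two new bonds tie C7, N1 and C4 to C3 and C2, so the product `CCOC1=CCN(C)[C@H]1C#N` holds a five-membered ring, drawn free of formal charges.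

The saddle point and the minima on both sides were optimised at B3LYP-D3(BJ)/def2-SVP in the gas phase; each other level is a single point on those structures. As a convention, energies are given in electronic energy at B3LYP-D3(BJ)/def2-SVP in the gas phase, unless something else is named, and a barrier is counted from the separated molecules.

What is open? What does a change of level do to the barrier of this step, which way and by how much? How high is the barrier at each level? What are the reaction energies?

The shifts come ahead of the absolute values, and the level with the related name is taken ahead of the other. For that level, going from B3LYP-D3(BJ)/def2-SVP to B3LYP/6-31G(d)//B3LYP-D3(BJ)/def2-SVP, in electronic energy in the gas phase, raises the barrier, counted from the separated molecules, by 5.9 kcal/mol. For the remaining level, going from B3LYP-D3(BJ)/def2-SVP to PBE0-D3(BJ)/def2-TZVP//B3LYP-D3(BJ)/def2-SVP, in electronic energy in the gas phase, moves the barrier, counted from the separated molecules, by 0.8 kcal/mol, which counts as about the same.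

Now the barriers themselves: with the saddle point and the minima on both sides kept as optimised at B3LYP-D3(BJ)/def2-SVP, the barrier in electronic energy above the separated molecules in the gas phase comes to 0.3 kcal/mol at B3LYP-D3(BJ)/def2-SVP, 6.1 kcal/mol at B3LYP/6-31G(d) and 1.1 kcal/mol at PBE0-D3(BJ)/def2-TZVP.

The reaction energies are taken in the same order of levels. With the geometry's own level, the step has a reaction energy of -82.2 kcal/mol in electronic energy between the separate, relaxed molecules of the two sides at B3LYP-D3(BJ)/def2-SVP in the gas phase. The single points on the same structures then yield a reaction energy of -79.2 kcal/mol in electronic energy between the separate, relaxed molecules of the two sides at B3LYP/6-31G(d)//B3LYP-D3(BJ)/def2-SVP in the gas phase. The remaining single points put the ring closure at a reaction energy of -86.9 kcal/mol in electronic energy between the separate, relaxed molecules of the two sides at PBE0-D3(BJ)/def2-TZVP//B3LYP-D3(BJ)/def2-SVP in the gas phase.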